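How high is the barrier when one aromatic ring has to swing through the plane of its neighbour? We turn to the board and draw the pair. Here is molecule A: `Cc1nc(NC2CCS(=O)(=O)CC2)[n:8][c:7](-[n:5]2[cH:3]cn[c:6]2[CH3:2])[c:1]1[N+:4](=O)[O-]`. Here is molecule B: `Cc1c[c:10]([CH3:11])[c:13](-[n:17]2[n:9]c(-c3nnc(Nc4ccccc4F)o3)c(=O)c[c:14]2[CH3:15])[cH:12]c1`. Each shows the passage of two joined aromatic rings through one plane.

We begin with the moving bonds. In molecule A, N5-C7 runs from a nitrogen of a five-membered imidazole ring to a carbon of a six-membered pyrimidine ring. In molecule B, N17-C13 runs from a nitrogen of a six-membered pyridazinone ring to a carbon of a benzene ring. The pair shares this much: an aromatic ring at each end of the bond, with a ring nitrogen at one end and a ring carbon at the other. What differs at the moving part is the ring on the nitrogen end, five-membered in molecule A and six-membered in molecule B, where N17-N9 also lies inside the ring.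

Now we look further out. Molecule A carries a methyl group on its pyrimidine ring and an amino link to a saturated six-membered ring holding a sulfone. Molecule B carries a ketone across the ring from N17, an oxadiazole ring leading through an amino link to a fluorophenyl ring, and a methyl group on its benzene ring. They differ far from the moving part too, and the numbers hold all of it.

Before we write any energy, we set down the terms. All of this is for the gas phase, in electronic energy, with barriers taken from the minimum where the turn starts. In place of DFT stands OrbMol v2, a neural network potential whose teacher was ωB97M-V/def2-TZVPD; each barrier comes from one starting conformer only. One saddle point was located for each; other ways were not computed.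

We take molecule A first and mark the atoms that will meet. Next to the axis of molecule A, C3 bears a hydrogen, C6 bears a methyl group, N8 is bare and C1 bears a nitro group. In the flat form of molecule A C6 lines up with N8, and C3 with C1. Next we follow the oxygens on N4 through the passage. The group joined through C1-N4 of molecule A turns along with it. How far do the rings turn? The twist of one ring against the other of molecule A reads 2° at the saddle point, against about 40° at the start and about 40° at the end. Which contact do we note at the top of the path? H2···N8 of molecule A at 2.60 Å is the closest contact on its side at the saddle point. How high does this climb go? We write a 3.7 kcal/mol barrier for molecule A on the board. The two minima of molecule A lie 0.1 kcal/mol apart, too little to call one the lower.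

Then we wipe the marks and start again on molecule B. Of the four atoms beside the axis of molecule B, C14 bears a methyl group, N9 is bare, C10 bears a methyl group and C12 bears a hydrogen. At the saddle point C14 of molecule B faces C12 and N9 faces C10. At the start the twist about N17-C13 of molecule B is about 75°, at the saddle point 0°, at the end about 80°. The torsion angle C14-N17-C13-C10 of molecule B measures 180° at the saddle point. What happens at the edges of the passing rings? At the saddle point H15···H12 of molecule B is down to 1.90 Å. At the saddle point N9···H11 of molecule B is down to 2.44 Å. Does the axis itself respond? At the saddle point N17-C13 of molecule B comes to 1.47 Å; it is 1.44 Å at the start and 1.44 Å at the end. The angle N17-C13-C10 of molecule B goes from 119° at the start to 122° at the saddle point and to 119° at the end. The second column now carries a climb of 17.3 kcal/mol to the saddle point for molecule B. The two minima of molecule B lie 0.5 kcal/mol apart, too little to call one the lower.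

We put both columns side by side and finish. Molecule A passes over a barrier 13.6 kcal/mol lower than that of molecule B.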